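A: Take `Clc1ccccc1[C:6]#[N+:5][CH-:10][C:2]1=[C:4]([CH3:7])CCC1>>Clc1ccccc1/[CH:6]=[N:5]/[CH:10]=[C:2]1/CCC[C:4]1=[CH2:7]`. C6 carries an ortho-chlorophenyl ring and is bonded to N5, which bears the formal positive charge. N5 joins C10, which holds one hydrogen and the formal negative charge. C10 is attached to C2 of a five-membered carbon ring. C4, the ring neighbour of C2, bears the methyl carbon C7, and H7 is one of the hydrogens on that methyl group.

B: What has to change between the two drawings?

A: The C6-H7 bond forms and the C7-H7 bond breaks. Then C7-C4 rises to a double bond, C4-C2 drops to a single bond, C2-C10 rises to a double bond and N5-C6 drops from a triple to a double bond. The step drawn here, read from left to right, is a [1,6] shift of hydrogen from a methyl group, cis to the dipole on the far carbon of the vinyl group, to the nitrile carbon of a C-vinyl nitrile ylide, giving a 2-azatriene.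

B: How high is the saddle point of this shift? And which number do we call the barrier, once the kind of energy or the level of theory is changed?

A: One convention first: energies are given in electronic energy at ωB97M-V/def2-TZVP//B3LYP-D3(BJ)/def2-SVP in the gas phase and a barrier is counted from the reactant at its lowest located minimum, unless something else is named. On that footing the calculation finds a 16.8 kcal/mol barrier at ωB97M-V/def2-TZVP//B3LYP-D3(BJ)/def2-SVP in the gas phase, in electronic energy, above the reactant at its lowest located minimum.

B: What about zero-point energy?

A: The step then has a 14.8 kcal/mol barrier at ωB97M-V/def2-TZVP//B3LYP-D3(BJ)/def2-SVP in the gas phase, in electronic energy with zero-point energy, above the reactant at its lowest located minimum.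

B: Enthalpy?

A: For that kind of energy the calculation has a 13.7 kcal/mol barrier at ωB97M-V/def2-TZVP//B3LYP-D3(BJ)/def2-SVP in the gas phase, in enthalpy, above the reactant at its lowest located minimum.

B: And free energy?

A: The harmonic treatment gives a 16.7 kcal/mol barrier at ωB97M-V/def2-TZVP//B3LYP-D3(BJ)/def2-SVP in the gas phase, in free energy (harmonic, 1 atm), above the reactant at its lowest located minimum. Changing the standard state gives a 16.7 kcal/mol barrier at ωB97M-V/def2-TZVP//B3LYP-D3(BJ)/def2-SVP in the gas phase, in free energy (harmonic, 1 M), above the reactant at its lowest located minimum.

B: What does the treatment of low modes after Grimme do?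

A: It gives each vibration an entropy between that of a harmonic oscillator and that of a free rotor, the softer the vibration the closer to the rotor, while zero-point energy and enthalpy stay harmonic. That treatment yields a 16.1 kcal/mol barrier at ωB97M-V/def2-TZVP//B3LYP-D3(BJ)/def2-SVP in the gas phase, in free energy (low modes after Grimme, 1 atm), above the reactant at its lowest located minimum. Its counterpart at the other standard state is a 16.1 kcal/mol barrier at ωB97M-V/def2-TZVP//B3LYP-D3(BJ)/def2-SVP in the gas phase, in free energy (low modes after Grimme, 1 M), above the reactant at its lowest located minimum.

B: Now hold the geometries and vary the level.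

A: Keeping the structures of the saddle point and of the minima on both sides as B3LYP-D3(BJ)/def2-SVP gave them, the barrier in electronic energy above the reactant at its lowest located minimum in the gas phase is 14.4 kcal/mol at B3LYP-D3(BJ)/def2-SVP, 14.2 kcal/mol at B3LYP-D3(BJ)/6-31G(d), 14.9 kcal/mol at ωB97X-D/def2-SVP and 16.8 kcal/mol at ωB97M-V/def2-TZVP.

B: And each against the level that produced the geometries?

A: With B3LYP-D3(BJ)/def2-SVP as the reference, B3LYP-D3(BJ)/6-31G(d)//B3LYP-D3(BJ)/def2-SVP moves the barrier, counted from the reactant at its lowest located minimum, by no more than 0.2 kcal/mol, in electronic energy in the gas phase: the two values count as about the same. For the second comparison, with B3LYP-D3(BJ)/def2-SVP as the reference, ωB97X-D/def2-SVP//B3LYP-D3(BJ)/def2-SVP moves the barrier, counted from the reactant at its lowest located minimum, by no more than 0.5 kcal/mol, in electronic energy in the gas phase: the two values count as about the same.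

B: Where does the step lead?

A: The step shows a reaction energy of -17.8 kcal/mol at B3LYP-D3(BJ)/def2-SVP in the gas phase, in electronic energy, between the minima at the two ends of the path. It also carries a reaction energy of -23.6 kcal/mol at ωB97M-V/def2-TZVP//B3LYP-D3(BJ)/def2-SVP in the gas phase, in electronic energy, between the minima at the two ends of the path.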